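How far along its path does the saddle point of this step lie, and where does that place the step among the others of its class? The groups at the reacting atoms can be read off the drawing `N#C[C:10]1=[C:6](C#N)[C@@H:8]2[CH2:9][CH2:7][C@H:3]1[CH:11]=[C:5]2c1ccc(F)cc1>>N#C[c:10]1[c:6](C#N)[cH:8][c:5](-c2ccc(F)cc2)[cH:11][cH:3]1.[CH2:9]=[CH2:7]`: C10 and C6 each carry a cyano group, C5 carries a para-fluorophenyl group, C11 carries one hydrogen, the bridgeheads C8 and C3 carry one hydrogen each, and C9 and C7 are methylene carbons.

As drawn, from left to right, this step is a retro-Diels-Alder loss of an alkene from a bicyclooctadiene to an arene.

The reactant `N#C[C:6]1=[C:10](C#N)[C@@H:3]2[CH:11]=[C:5](c3ccc(F)cc3)[C@H:8]1[CH2:9][CH2:7]2` has three bridges of two carbons each between C8 and C3. The first bridge is C6-C10, a double bond with a cyano group on each of its carbons. The second is C11-C5, a double bond with the para-fluorophenyl group on C5. The third is C7-C9, a single bond between the two methylene carbons. The bridgeheads differ in their neighbours: C8 stands next to C6, with its cyano group, and next to C5, with its aryl group, while C3 stands next to C10, with its cyano group, and next to C11, with its hydrogen.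

Two bonds break, C8-C9 and C3-C7, and each joins a bridgehead to a methylene carbon. C7-C9 rises to a double bond, and those two carbons leave as ethene, `C=C`. The other product is the arene `N#C[c:10]1[cH:3][cH:11][c:5](-c2ccc(F)cc2)[cH:8][c:6]1C#N`, which has a six-membered ring. Its ring atoms, in order, are C10, C6, C8, C5, C11 and C3. C8-C6, C8-C5, C10-C3 and C3-C11, all four single as drawn in the reactant, gain double-bond character. C6-C10 and C11-C5 stand as double bonds in the reactant and as ring bonds of the arene in the product. The two cyano groups sit on the neighbouring ring atoms C10 and C6, and the aryl group on C5 stands para to C10 and meta to C6. The hydrogens stay on C8, C11 and C3. No bond within the cyano groups or the para-fluorophenyl group stands among those that change.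

A bond's progress is the share made of its change in Wiberg bond order from end to end of the path; the energies, electronic, in the gas phase, at B3LYP-D3(BJ)/def2-SVP, count from the minimum at the reactant end of the path. The barrier comes to 30.9 kcal/mol, the reaction energy to 0.0 kcal/mol. At the saddle point C8-C9 measures 2.10 Å (bond order 0.47) and C3-C7 measures 2.13 Å (bond order 0.44). There the two breaking bonds have come 52% of their way on the mean; in its class, 43 steps computed alike, the median is 50% and eight of ten lie between 49% and 50%: this step lies over the upper end of that span. Cut in two at their median reaction energy, -10.3 kcal/mol, these steps stand so: the more downhill half has its saddle points at a median of 49%, the other half at 50%: within a point of each other: in this class the two halves do not part; this step is of the less downhill half. Three classes, computed alike and ordered by their median reaction energies, each with that median and, behind it, the median of how far the bonds have come at its saddle points: 233 steps of the kind a 1,3-dipolar cycloaddition of a diazo compound to an alkyne: -44.0 kcal/mol, 27%; this step's own class, 43 steps: -10.3 kcal/mol, 50%; 45 steps of the kind a loss of dihydrogen from a cyclohexa-1,4-diene to an arene: -3.4 kcal/mol, 47%. Within one point of the median of this step's class: there lie eight of ten or more of its steps, and so much a next step of the class has to allow for.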